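Which bonds have to be made and broken here? Look at the reaction, with labels on the reacting atoms: `C1COC([C:2]#[N+:5][S-:4])O1.c1coc([CH:3]=[O:8])n1>>c1coc([C@H:3]2[C:2](C3OCCO3)=[N:5][S:4][O:8]2)n1`. C2-C3 forms and S4-O8 forms. No bond breaks outright. C3-O8 drops to a single bond, and C2-N5 is drawn triple on the left and double on the right. The formal plus on N5 and the formal minus on S4 are gone on the right. The product holds a new five-membered ring. The step drawn here, read from left to right, is a 1,3-dipolar cycloaddition of a nitrile sulfide to a carbonyl group. This way round is one of two ways in which these two partners could add; calculation alone does not settle which way such partners take in an experiment.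

So what is open? How high is the barrier, and what exactly do you mean when you say "the barrier"? One saddle point can carry several numbers, all of them correct, so let us go through them in order. For a start, the level is ωB97M-V/def2-TZVP//B3LYP-D3(BJ)/def2-SVP in the gas phase, the energies are given in electronic energy and a barrier is counted from the separated molecules, unless something else is named. The calculation finds a 12.5 kcal/mol barrier in electronic energy above the separated molecules at ωB97M-V/def2-TZVP//B3LYP-D3(BJ)/def2-SVP in the gas phase.

Now walk through the kinds of energy. What happens with zero-point energy? You get a 13.5 kcal/mol barrier in electronic energy with zero-point energy above the separated molecules at ωB97M-V/def2-TZVP//B3LYP-D3(BJ)/def2-SVP in the gas phase. And with enthalpy? The next entry is a 13.0 kcal/mol barrier in enthalpy above the separated molecules at ωB97M-V/def2-TZVP//B3LYP-D3(BJ)/def2-SVP in the gas phase. Then comes free energy, where the saddle point carries a 26.4 kcal/mol barrier in free energy (harmonic, 1 atm) above the separated molecules at ωB97M-V/def2-TZVP//B3LYP-D3(BJ)/def2-SVP in the gas phase.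

What about the soft vibrations? The treatment of low modes after Grimme gives each vibration an entropy between that of a harmonic oscillator and that of a free rotor, the softer the vibration the closer to the rotor, while zero-point energy and enthalpy stay harmonic. With it you arrive at a 27.4 kcal/mol barrier in free energy (low modes after Grimme, 1 atm) above the separated molecules at ωB97M-V/def2-TZVP//B3LYP-D3(BJ)/def2-SVP in the gas phase. And the standard state? Change it and the harmonic treatment gives a 24.5 kcal/mol barrier in free energy (harmonic, 1 M) above the separated molecules at ωB97M-V/def2-TZVP//B3LYP-D3(BJ)/def2-SVP in the gas phase. The low-mode treatment then gives a 25.5 kcal/mol barrier in free energy (low modes after Grimme, 1 M) above the separated molecules at ωB97M-V/def2-TZVP//B3LYP-D3(BJ)/def2-SVP in the gas phase.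

Now keep the geometries and change the method instead. Here are the levels side by side: with the saddle point and the minima on both sides kept as optimised at B3LYP-D3(BJ)/def2-SVP, the barrier in electronic energy above the separated molecules in the gas phase comes to 8.6 kcal/mol at B3LYP-D3(BJ)/def2-SVP, 11.8 kcal/mol at B3LYP-D3(BJ)/def2-TZVP, 15.2 kcal/mol at M06-2X/def2-TZVP, 9.5 kcal/mol at PBE0-D3(BJ)/def2-TZVP and 12.5 kcal/mol at ωB97M-V/def2-TZVP. How does each compare with the level of the geometry itself? Take them one at a time. To begin with, from B3LYP-D3(BJ)/def2-SVP to B3LYP-D3(BJ)/def2-TZVP//B3LYP-D3(BJ)/def2-SVP the barrier, counted from the separated molecules, rises by 3.2 kcal/mol; both barriers are in electronic energy in the gas phase. Next, from B3LYP-D3(BJ)/def2-SVP to M06-2X/def2-TZVP//B3LYP-D3(BJ)/def2-SVP the barrier, counted from the separated molecules, rises by 6.6 kcal/mol; both barriers are in electronic energy in the gas phase. Then, from B3LYP-D3(BJ)/def2-SVP to PBE0-D3(BJ)/def2-TZVP//B3LYP-D3(BJ)/def2-SVP the barrier, counted from the separated molecules, moves by 0.9 kcal/mol: the two values count as about the same; both barriers are in electronic energy in the gas phase.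

What if you surround the molecules with a continuum? You have two solvents here, each with two models. The barrier, counted from the separated molecules, rises by 3.5 kcal/mol on the way from the gas phase into a conductor-like polarizable continuum model of acetonitrile, at B3LYP-D3(BJ)/def2-SVP, in electronic energy, and the barrier, counted from the separated molecules, rises by 3.7 kcal/mol on the way from the gas phase into the SMD (solvation model based on density) continuum model of acetonitrile, at B3LYP-D3(BJ)/def2-SVP, in electronic energy. The barrier, counted from the separated molecules, rises by 1.9 kcal/mol on the way from the gas phase into a conductor-like polarizable continuum model of toluene, at B3LYP-D3(BJ)/def2-SVP, in electronic energy, and the barrier, counted from the separated molecules, rises by 2.4 kcal/mol on the way from the gas phase into the SMD (solvation model based on density) continuum model of toluene, at B3LYP-D3(BJ)/def2-SVP, in electronic energy.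

Where does the step lead? The path ends with a reaction energy of -21.5 kcal/mol in electronic energy between the minima at the two ends of the path at ωB97M-V/def2-TZVP//B3LYP-D3(BJ)/def2-SVP in the gas phase. The same path has a reaction energy of -6.7 kcal/mol in electronic energy between the minima at the two ends of the path at B3LYP-D3(BJ)/def2-SVP in the gas phase.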